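On seeing `[H]/[N:8]=[CH:4]\[C:1](N)=[N:6]/[H]` beside `N[c:1]1[nH:6][nH:8][cH:4]1`, the forecaster thought of a ring closure in which the two imine nitrogens join. The drawn structures say this much: N6 and N8 are not bonded in the reactant, and in the product the N6-N8 bond forms and closes a four-membered ring. In the drawing, C1-N6 drops to a single bond, C4-N8 drops to a single bond, and C1-C4 rises to a double bond. The amino group stands on C1 on both sides.

The forecaster reasoned that the product should lie high above the reactant. It reasoned that two strong carbon-nitrogen pi bonds and the conjugation of the amidine unit would be given up. In return it expected only a weak nitrogen-nitrogen single bond, one carbon-carbon pi bond and a small ring with two neighbouring lone pairs that should repel each other. The forecaster thought that the amino group would stabilise the reactant and so add to the barrier, and that its donation into the new double bond of the product would offset part of this. The forecaster assumed that opening the ring again should cost something as well. The barrier was expected to be the energy of reaction plus that cost of opening. For a step with such a balance of energy the forecaster expected a transition state that looks like the product, with the new bond largely made. The forecaster pictured the nitrogen-nitrogen distance there as somewhat beyond a product-like single bond, and it expected that distance to be well inside the separation in the reactant.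

The RGD1 data set gives the saddle point and the energies: electronic energies at B3LYP-D3/TZVP in the gas phase, each side as the set optimised it. Ours, on the set's geometries, are the bond orders (Wiberg, IAO basis) and the IAO charges, at B3LYP-D3(BJ)/def2-SVP. The set assigned the saddle point to this reaction with a trained classifier, and it reports no path followed from it at a DFT level.

At the saddle point the reacting atoms form a ring of four atoms, and the optimised structure has an N6-N8 distance of 1.91 Å at the transition state. On this distance, the forecast of 1.95 Å for N6-N8 came out 0.04 Å too long, which counts as a hit. The bond-order analysis assigns the new contact an N6-N8 bond order of 0.69. Around the ring it finds a C1-N6 bond order of 1.29, a C4-N8 bond order of 1.27 and a C1-C4 bond order of 1.47. As a share of the whole change, N6-N8 has made 66% of its change in bond order. Regarding the position of the saddle point, the blind forecast that the transition state would be late holds: the transition state is late.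

The energies come next. For the balance between the two sides the data set has a reaction energy of 50.4 kcal/mol. The back reaction faces a reverse barrier above the product that comes to 24.0 kcal/mol. In the forward direction the closure meets a barrier of 74.3 kcal/mol above the reactant. The blind forecast of 65.0 kcal/mol for the barrier came out 9.3 kcal/mol too low.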